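What do the structures show? In `[CH2-:10]/[N+:6](C)=[CH:2]\[C:8](C)=[O:5]` the carbon C2 carries an acetyl group, made of C8, the oxygen O5 and a methyl group. In `[CH2-:10]/[N+:6](C)=[CH:2]\C#N` the same carbon carries a cyano group. Everything else is common to the two members. N6 bears a methyl group and a formal positive charge, and C10 is a methylene end with a formal negative charge. The partner in both reactions is `[CH2:1]=[C:7](C#N)C#N`, in which C7 bears two cyano groups and C1 is the methylene end.

Which bonds must change, and where does the varied group stand? C2-C7 forms and C10-C1 forms, while C7-C1 and N6-C2 each drop to a single bond. The product in each member is a ring of five atoms. The varied group stands directly on C2, an atom that gains a bond.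

What might such a change do? The forecaster reasoned that the carbonyl oxygen would take up negative charge from C2 more strongly than a cyano group would. The acetyl ylide should then be the more stabilized and less nucleophilic one, with its occupied orbital sitting lower and a weaker charge transfer to the dicyanoalkene. The forecaster also expected the planar acetyl group to stand in the way at C7 and its two cyano groups. The linear cyano group should take little room there. The forecaster concluded that the cyano member would have the lower barrier, and it guessed a definite size for the gap.

Now the barriers. Barriers are counted from the separated molecules; unless something else is named they are given in electronic energy, in the gas phase, at ωB97M-V/def2-TZVP//B3LYP-D3(BJ)/def2-SVP. The blind forecast that the cyano member would have the lower barrier does not hold: the barrier in electronic energy above the separated molecules at ωB97M-V/def2-TZVP//B3LYP-D3(BJ)/def2-SVP in the gas phase for the acetyl member, -7.2 kcal/mol, is lower than that for the cyano member, -5.7 kcal/mol.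

How large is the effect of the change? In the calculation, the barrier in electronic energy above the separated molecules at ωB97M-V/def2-TZVP//B3LYP-D3(BJ)/def2-SVP in the gas phase of the acetyl member lies 1.5 kcal/mol below that of the cyano member. As for the gap, the blind forecast of 2.0 kcal/mol for the gap by which the cyano member would lie below the other, both barriers taken in electronic energy above the separated molecules at ωB97M-V/def2-TZVP//B3LYP-D3(BJ)/def2-SVP in the gas phase, came out 3.5 kcal/mol too large. For the level of the geometries, the barrier in electronic energy above the separated molecules at B3LYP-D3(BJ)/def2-SVP in the gas phase for the cyano member, -10.5 kcal/mol, is higher than that for the acetyl member, -13.1 kcal/mol.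

What do the two transition states look like? Charges are IAO charges and bond orders are Wiberg bond orders in the IAO basis, at B3LYP-D3(BJ)/def2-SVP. The transition state is early in both members. The varied group stands on C2. The bond to ask about next is C2-C7. In the optimised structures, C2-C7 at the transition state of the acetyl member, 2.87 Å, is shorter than that bond at the transition state of the cyano member, 2.91 Å.

What about the charges on the reacting atoms? The two members are about the same in the charge on C2, the charge on C7 and the charge on C1, all at the transition state. At the methylene end of the dipole, the charge on C10 at the transition state of the acetyl member, -0.22 e, is more positive than that at the transition state of the cyano member, -0.25 e.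

Where does the step end? Both members close the same kind of ring, and the calculation has the reaction energy in electronic energy between the separate, relaxed molecules of the two sides at ωB97M-V/def2-TZVP//B3LYP-D3(BJ)/def2-SVP in the gas phase for the cyano member, -55.6 kcal/mol, is lower than that for the acetyl member, -54.1 kcal/mol.

The other new bond is C10-C1. Across the pair, C10-C1 at the transition state of the acetyl member, 2.33 Å, is shorter than that bond at the transition state of the cyano member, 2.43 Å. Within each member, the two new bonds can be set side by side. C10-C1 at the transition state of the cyano member, 2.43 Å, is shorter than C2-C7, 2.91 Å. At the transition state of the acetyl member, C2-C7 is less advanced than C10-C1.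

Does the barrier go along with the C10-C1 distance in this pair?

In this pair the lower barrier in electronic energy above the separated molecules at ωB97M-V/def2-TZVP//B3LYP-D3(BJ)/def2-SVP in the gas phase goes with the shorter C10-C1 distance at the transition state.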